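In `FC(F)(F)[C:1]#[N+:5][S-:7].CCS(=O)(=O)[C:3]#[N:2]>>CCS(=O)(=O)[c:3]1[s:7][n:5][c:1](C(F)(F)F)[n:2]1` the bonds to be made are C1-N2 and S7-C3. No bond breaks outright. C1-N5 and N2-C3, each drawn as a triple bond on the left, stand as ring bonds on the right. As drawn, from left to right, this step is a 1,3-dipolar cycloaddition of a nitrile sulfide to a nitrile.

One partner, the nitrile sulfide `FC(F)(F)[C:1]#[N+:5][S-:7]`, holds its reacting atoms in the row C1, N5, S7, with a formal positive charge on N5 and a formal negative charge on S7. C1 bears a trifluoromethyl group, whose carbon carries three fluorine atoms. N5 has no substituent of its own: its two neighbours are C1 and S7. S7 is the terminal atom of the row and is bonded to N5 alone. The other partner, the nitrile `CCS(=O)(=O)[C:3]#[N:2]`, offers two reacting atoms, C3 and N2. N2 is the terminal nitrogen of the cyano group and carries no further group. C3 is bonded to the sulfur of an ethylsulfonyl group, a sulfur that also holds two doubly bonded oxygens and an ethyl chain.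

The two ends of the row are the atoms that gain new partners. The carbon end, C1, bonds to the nitrogen N2, and the sulfur end, S7, bonds to the carbon C3. As drawn, the carbon bearing the trifluoromethyl group thus meets the cyano nitrogen, and the anionic sulfur meets the carbon bearing the ethylsulfonyl group.

Walking round the product `CCS(=O)(=O)[c:3]1[n:2][c:1](C(F)(F)F)[n:5][s:7]1` gives a five-membered ring: S7, N5, C1, N2, C3 and back to S7. This ring is a thiadiazole with one sulfur, two nitrogens and two carbons. C1 lies between N5 and N2, and C3 lies between N2 and S7, so N2 separates the two substituted ring carbons. The trifluoromethyl group stays on C1 and the ethylsulfonyl group stays on C3. In the product C3 is therefore bonded to two sulfur atoms, the ring atom S7 and the sulfonyl sulfur. Every atom of both partners reappears in this one ring compound.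

A bond's progress is the share made of its change in Wiberg bond order from end to end of the path; the energies, electronic, in the gas phase, at B3LYP-D3(BJ)/def2-SVP, count from the complex of the two partners. The step has a barrier of 3.6 kcal/mol and a reaction energy of -60.0 kcal/mol. The saddle point has C1-N2 at 2.29 Å (bond order 0.18) and S7-C3 at 2.57 Å (bond order 0.24). The 55 steps of its class, computed alike, have a median of 20% for how far the two forming bonds have come at the saddle point, and eight of ten lie between 17% and 22%; here it is 16% on the mean: this step lies at the lower edge of that span, within a point of its end. Halved at the median of their reaction energies, -51.7 kcal/mol, these steps show a median of 18% at the saddle points of the more downhill half and of 21% in the other half: in this class the bonds have come less far at the saddle points of the more downhill steps; this step is of the more downhill half. Three classes, computed alike and ordered by their median reaction energies, each with that median and, behind it, the median of how far the bonds have come at its saddle points: this step's class, 55 steps: -51.7 kcal/mol, 20%; a hetero-Diels-Alder reaction of a diene with a heterodienophile, 617 steps: -15.4 kcal/mol, 43%; a [2+2] cycloreversion of a 4-alkylidene beta-lactone to two ketenes, 53 steps: +24.5 kcal/mol, 57%. In this step's class the bonds have come within 3 points of the class's median in eight of ten or more of the steps: so much to allow for on a next step of the class; less far the more downhill that next step is.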